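Let us start with what the forecaster has in front of it: the structures, the bonds that change, the level of theory, the medium and the question asked. It has no number of the calculation, no energy, no length and no orbital. We write on the board the same thing it sees: `C[S:2]Cc1ccc(F)cc1.C=C[CH2:6][Cl:3]>>C=C[CH2:6][S@@+:2](C)Cc1ccc(F)cc1.[Cl-:3]`. As drawn, from left to right, this step is a bimolecular alkylation of a sulfide by an alkyl halide to a sulfonium salt. In the names we will use, partner A is `C[S:2]Cc1ccc(F)cc1`, which bears S2, and partner B is `C=C[CH2:6][Cl:3]`, which bears Cl3 and C6.

Let us read the drawing slowly. S2 carries a methyl group and a benzyl group, and the benzene ring of that benzyl group has a fluorine para to the methylene carbon. C6 is a methylene carbon that stands between a vinyl group and Cl3. On the right of the arrow S2 holds three carbons and a formal positive charge, and Cl3 stands alone as chloride. S2-C6 forms and C6-Cl3 breaks in the same step; no other bond on the board changes.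

Now we follow the forecaster's thinking from those drawings alone. The forecaster reasoned that S2 would attack C6 from the back side and that Cl3 would depart as chloride. The forecaster pictured the two bond changes as concerted, through a trigonal bipyramidal carbon. The double bond next to C6 should ease that displacement by conjugation, compared with a simple primary alkyl chloride. The forecaster judged the fluorine too remote to alter the sulfur much. Soft sulfur should pair well with the soft carbon-chlorine electrophile. The loss of entropy in bringing two molecules together should add to the free-energy barrier. For the geometry, the forecaster expected a stretched C6-Cl3 and an S2-C6 still longer than its final bond. The forecaster concluded that the two changes would be close to synchronous and that the transition state would be central.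

We now turn to the calculation, and we take the geometry of the path ahead of any energy. The path runs in one stage. We begin with the bond that must go. The calculation starts it from a C6-Cl3 distance of 1.85 Å at the reactant end of the path. The optimised structure at the saddle point then has a C6-Cl3 distance of 2.47 Å at the transition state. The forecast of 2.35 Å for C6-Cl3 is 0.12 Å shorter than the calculated value and counts as a hit.

Now the bond that must form. The same structure has an S2-C6 distance of 2.63 Å. The forecast of 2.45 Å for S2-C6 is 0.18 Å shorter than the calculated value. The three reacting atoms in that structure span an angle S2-C6-Cl3 of 162° at the transition state. The other end of the path, on the side of the sulfonium salt, has an S2-C6 distance of 1.85 Å at the product end of the path.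

How far has each bond come? The bond orders are of Wiberg's kind, in the IAO basis, at B3LYP-D3(BJ)/ma-def2-SVP (with p functions on hydrogen). We count a bond order of 0.29 for S2-C6 at the transition state and a bond order of 0.36 for C6-Cl3. S2-C6 has covered 31% of the way to its product bond order, and C6-Cl3 has covered 63% of the way to its product bond order. On average the two forming and breaking bonds stand at 47% of their change in bond order. The blind forecast that the transition state would be central holds: this is a central transition state. Bond by bond, at the transition state, S2-C6 is less advanced than C6-Cl3, and we note a synchronicity of 0.67 at the transition state. The two changes are thus less synchronous than the forecaster expected.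

Now we leave the geometry and ask what the saddle point costs. Unless something else is named, an energy here is a free energy (low modes after Grimme, 1 M) at ωB97M-V/def2-TZVP on geometries from B3LYP-D3(BJ)/ma-def2-SVP (with p functions on hydrogen) in a conductor-like polarizable continuum model of acetonitrile, and a barrier is counted from the separated molecules; the geometries were optimised in that medium too. Orbitals come in next: which pair of frontier orbitals lies closer across the two partners? The gap from the HOMO of partner A to the LUMO of partner B at B3LYP-D3(BJ)/ma-def2-SVP (with p functions on hydrogen), 5.3 eV, is smaller than the gap from the HOMO of partner B to the LUMO of partner A at B3LYP-D3(BJ)/ma-def2-SVP (with p functions on hydrogen), 6.8 eV.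

We go on to the cost of distorting each partner into its saddle-point shape, and to what the two partners gain from each other there. The 0.2 kcal/mol of electronic energy to distort partner A, the 17.7 kcal/mol of electronic energy to distort partner B and the electronic interaction energy of -10.7 kcal/mol between them add up to the barrier of 7.2 kcal/mol in electronic energy above the separated molecules at B3LYP-D3(BJ)/ma-def2-SVP (with p functions on hydrogen) in a conductor-like polarizable continuum model of acetonitrile.

The whole step also has an energy of its own, between the two sides of the equation on the board. For that balance we have a reaction energy in free energy (low modes after Grimme, 1 M) between the separate, relaxed molecules of the two sides at ωB97M-V/def2-TZVP//B3LYP-D3(BJ)/ma-def2-SVP (with p functions on hydrogen) in a conductor-like polarizable continuum model of acetonitrile that comes to 6.1 kcal/mol.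

What remains is the height that the free energy reaches at the saddle point. The calculation gives a barrier of 29.5 kcal/mol in free energy (low modes after Grimme, 1 M) above the separated molecules at ωB97M-V/def2-TZVP//B3LYP-D3(BJ)/ma-def2-SVP (with p functions on hydrogen) in a conductor-like polarizable continuum model of acetonitrile. The blind forecast of 24.0 kcal/mol for the barrier in free energy (low modes after Grimme, 1 M) above the separated molecules at ωB97M-V/def2-TZVP//B3LYP-D3(BJ)/ma-def2-SVP (with p functions on hydrogen) in a conductor-like polarizable continuum model of acetonitrile lies 5.5 kcal/mol under the calculated value.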